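The reaction as drawn is `N#CC[N:7]=[N+:3]=[N-:6].COC(OC)[C:9](C)=[CH2:5]>>COC(OC)[C@:9]1(C)[N:7](CC#N)[N:3]=[N:6][CH2:5]1`. In the azide, N7 carries a cyanomethyl group, N3 is the central nitrogen with its formal positive charge, and N6 is the terminal nitrogen with its formal negative charge. In the alkene, C9 carries a methyl group and a dimethoxymethyl group, while C5 is a methylene end. The step drawn here, read from left to right, is a 1,3-dipolar cycloaddition of an azide to an alkene. Two bonds form, N7-C9 and N6-C5, and the product holds a five-membered ring of N7, N3, N6, C5 and C9. In the same step N7-N3 drops to a single bond and C9-C5 drops to a single bond. C9 ends as a ring carbon that still bears its methyl and dimethoxymethyl groups, and N7 keeps its cyanomethyl group.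

Two questions are open. How high is the saddle point that separates these molecules from the ring? And what does "the barrier" stand for, when one saddle point can be quoted in several kinds of energy?

As the starting convention, energies are given in electronic energy at ωB97M-V/def2-TZVP//B3LYP-D3(BJ)/def2-SVP in the gas phase and a barrier is counted from the separated molecules, unless something else is named. On this footing, the calculation gives a 16.9 kcal/mol barrier in electronic energy above the separated molecules at ωB97M-V/def2-TZVP//B3LYP-D3(BJ)/def2-SVP in the gas phase. Every value that comes next belongs to that same saddle point; what varies is the kind of energy. With zero-point energy included, the calculation arrives at an 18.0 kcal/mol barrier in electronic energy with zero-point energy above the separated molecules at ωB97M-V/def2-TZVP//B3LYP-D3(BJ)/def2-SVP in the gas phase. Enthalpy is the next kind, with a 17.4 kcal/mol barrier in enthalpy above the separated molecules at ωB97M-V/def2-TZVP//B3LYP-D3(BJ)/def2-SVP in the gas phase. Free energy in the harmonic treatment brings a 31.4 kcal/mol barrier in free energy (harmonic, 1 atm) above the separated molecules at ωB97M-V/def2-TZVP//B3LYP-D3(BJ)/def2-SVP in the gas phase.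

Low modes are the next choice. The treatment after Grimme places the entropy of each vibration between that of a harmonic oscillator and that of a free rotor, the closer to the rotor the softer the vibration, while zero-point energy and enthalpy stay harmonic. That treatment yields a 32.0 kcal/mol barrier in free energy (low modes after Grimme, 1 atm) above the separated molecules at ωB97M-V/def2-TZVP//B3LYP-D3(BJ)/def2-SVP in the gas phase.

The standard state comes at the end of this account. Under the second standard state, the harmonic treatment yields a 29.5 kcal/mol barrier in free energy (harmonic, 1 M) above the separated molecules at ωB97M-V/def2-TZVP//B3LYP-D3(BJ)/def2-SVP in the gas phase. The treatment after Grimme yields a 30.1 kcal/mol barrier in free energy (low modes after Grimme, 1 M) above the separated molecules at ωB97M-V/def2-TZVP//B3LYP-D3(BJ)/def2-SVP in the gas phase there.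

What remains is where the step leads. The step has a reaction energy that comes to -24.6 kcal/mol in electronic energy between the minima at the two ends of the path at B3LYP-D3(BJ)/def2-SVP in the gas phase. The step also has a reaction energy that comes to -27.7 kcal/mol in electronic energy between the minima at the two ends of the path at ωB97M-V/def2-TZVP//B3LYP-D3(BJ)/def2-SVP in the gas phase.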